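The first thought goes to the reaction as drawn: `C[C:3](=[O:4])/[C:5](C)=[CH:7]/C.[H][H]>>C/[C:3]([OH:4])=[C:5](/C)[CH2:7]C`. The two sides show that C7-Ha and O4-Hb form and Hb-Ha breaks. The forecaster pictured all of this as a concerted transfer of both hydrogens through a six-centre arrangement.

How high should the barrier be? The forecaster reasoned that Hb-Ha is a strong and stiff bond with no catalyst to help break it, so the barrier should be high. It thought the six-centre geometry should be allowed and should keep the barrier beneath that of a four-centre addition. The methyl groups on C3 and C5 were thought to make O4 a somewhat better acceptor of hydrogen, while the methyl group on C7 should hinder the hydrogen arriving there. The forecaster concluded that these effects should largely cancel. It reasoned that the barrier should then lie in the range of uncatalysed hydrogen transfers of this kind.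

Where should the hydrogens stand at the transition state? The forecaster reasoned that O4-Hb forms readily as a short and strong bond, so that bond should be fairly advanced. The carbon end would lag behind. Hb-Ha should be substantially stretched with the product bonds still unformed, which would make the transition state central.

Now the calculation. Partner A is `[H][H]`, which bears Ha and Hb, and partner B is `C/[CH:7]=[C:5](\C)[C:3](C)=[O:4]`, which bears C3, O4, C5 and C7. The transition state has a single imaginary frequency of 1855i cm-1.

What does the climb cost? For all that comes, energies are given in electronic energy at M06-2X/def2-TZVP//B3LYP-D3(BJ)/def2-SVP in the gas phase, unless something else is named, and a barrier is counted from the complex of the two partners. Starting from the separated molecules, the climb comes out as a barrier of 62.4 kcal/mol in electronic energy above the separated molecules at B3LYP-D3(BJ)/def2-SVP in the gas phase. Starting from the complex, it comes out as a barrier of 68.5 kcal/mol in electronic energy above the complex of the two partners at M06-2X/def2-TZVP//B3LYP-D3(BJ)/def2-SVP in the gas phase. The blind forecast of 43.0 kcal/mol for the barrier in electronic energy above the complex of the two partners at M06-2X/def2-TZVP//B3LYP-D3(BJ)/def2-SVP in the gas phase came out 25.5 kcal/mol too low. Past the transition state lies a reaction energy of -20.2 kcal/mol in electronic energy between the minima at the two ends of the path at M06-2X/def2-TZVP//B3LYP-D3(BJ)/def2-SVP in the gas phase.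

What does each partner pay on the way up? The electronic distortion energy of partner B at B3LYP-D3(BJ)/def2-SVP in the gas phase, 39.9 kcal/mol, is larger than that of partner A, 32.9 kcal/mol. Between the two stands an electronic interaction energy of -10.3 kcal/mol between the two distorted partners at the transition state at B3LYP-D3(BJ)/def2-SVP in the gas phase.

Where do the hydrogens stand? The path starts with Hb-Ha at 0.76 Å at the reactant end of the path and arrives at Hb-Ha at 1.17 Å at the transition state. On the carbon side, the optimised structure has C7-Ha at 1.54 Å. The forecast of 1.55 Å for C7-Ha came out 0.01 Å too long, which counts as a hit. The path finishes with C7-Ha at 1.11 Å at the product end of the path. On the oxygen side, the optimised structure has O4-Hb at 1.19 Å at the transition state. Concerning this distance, the forecast of 1.30 Å for O4-Hb came out 0.11 Å too long. Then comes O4-Hb at 0.97 Å at the product end of the path.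

How far have the bonds come? Charges are IAO charges and bond orders are Wiberg bond orders in the IAO basis, at B3LYP-D3(BJ)/def2-SVP. Between the partners, partner A has given up 0.08 e of charge at the transition state, and partner B has taken up 0.08 e of charge at the transition state. For the bonds to hydrogen, the calculation gives a C7-Ha bond order of 0.46 at the transition state, an O4-Hb bond order of 0.52 and an Hb-Ha bond order of 0.34. Among the heavy atoms stand a C3-O4 bond order of 1.37, a C3-C5 bond order of 1.31 and a C7-C5 bond order of 1.35. The three forming and breaking bonds have made 58% of their change in bond order on average. The blind forecast that the transition state would be central holds: this is a central transition state.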